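In `COC(OC)[CH2:4][N+:9]#[C-:7]>>COC(OC)[CH2:4][C:7]#[N:9]`, the reacting methylene carbon C4 stands between two neighbours: on one side the acetal carbon, which bears two methoxy groups and one hydrogen, and on the other side N9 of the isocyano group. As drawn, from left to right, this step is a rearrangement of an isocyanide to a nitrile.

The reactant `[C-:7]#[N+:9][CH2:4]C(OC)OC` is a small open chain with no ring. Its two methoxy groups sit on one carbon, each oxygen bearing a methyl group, and that carbon is bonded to C4. C4 carries two hydrogens and is bonded to N9. As drawn, N9 has a formal positive charge and the terminal atom C7 a formal negative charge. These two atoms are joined by a triple bond, and C7 bears no further substituent. The acetal carbon is therefore one atom removed from N9, and its oxygens are further removed still.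

One molecule makes up the whole of the reaction's left side, and the right side holds the same atoms: reactant and product are isomers. Two bonds change. C4-N9 breaks and C4-C7 forms. The triple bond between C7 and N9 is drawn on both sides of the arrow, so this two-atom unit stays intact as drawn and changes the end by which it is attached to C4. The two hydrogens and the acetal carbon remain on C4, and the methoxy groups appear in neither bond change.

What is new in the product `COC([CH2:4][C:7]#[N:9])OC` is the link from C4 to C7: C7 now bears C4 and the triple bond, N9 is the terminal atom of a cyano group, and both formal charges are gone.

Both barriers count from the reactant at its lowest located minimum, at B3LYP-D3(BJ)/def2-SVP, with geometries and harmonic frequencies of that level, as an ideal gas at 298.15 K and 1 atm; in this class one molecule passes through the saddle point. From electronic to Gibbs free energy a barrier adds three changes: zero-point energy, thermal enthalpy, and entropy times minus the temperature. In electronic energy 44.0 kcal/mol, in free energy 42.3 kcal/mol: this reaction's correction comes to -1.7 kcal/mol. Over 192 counted reactions of the class: a median of -1.5 kcal/mol, -1.9 kcal/mol to -1.3 kcal/mol for four in five; here it lies inside that range. Among these reactions a correction of -1.5 kcal/mol brought the electronic barrier to the one in free energy, within a margin of 0.4 kcal/mol, in at least four cases in five. 44.0 kcal/mol less 1.5 kcal/mol leaves 42.5 kcal/mol; computed: 42.3 kcal/mol; the gap, 0.2 kcal/mol, lies inside the margin.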